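Start from the drawn reaction, `CC(C)[C:5]#[N+:7][CH2-:2].N#CC[N:6]=[CH2:4]>>CC(C)[C:5]1=[N:7][CH2:2][N:6](CC#N)[CH2:4]1`. Two new bonds have to be made, C5-C4 and C2-N6. Nothing is broken outright, C4-N6 drops to a single bond, and C5-N7 drops from a triple to a double bond. The molecule `CC(C)[C:5]#[N+:7][CH2-:2]` brings C2, N7 and C5: it is drawn with a formal minus on C2, a formal plus on N7, and a triple bond between N7 and C5. The molecule `N#CC[N:6]=[CH2:4]` brings C4 and N6, joined by a double bond, and N6 also carries a methylene that ends in a cyano group. The product `CC(C)[C:5]1=[N:7][CH2:2][N:6](CC#N)[CH2:4]1` holds a ring of five atoms. In that product C2 lies between N7 and N6, C4 lies between N6 and C5, and the group on C5 stays outside the ring.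

I read a series like this the way I read a list of substrates: same reaction, one thing swapped. Here the swapped thing is the group on C5, and the molecule that brings C4 and N6 stays the same throughout. The position matters to anyone planning the reaction. C5 is one end of the new bond C5-C4, and C2, the carbon of the other new bond, is reached from C5 through N7. The isopropyl member puts a saturated carbon on C5. The other three put a benzene ring there: `[CH2-:2][N+:7]#[C:5]c1cccc(C(F)(F)F)c1`, `[CH2-:2][N+:7]#[C:5]c1ccc(C(F)(F)F)cc1` and `[CH2-:2][N+:7]#[C:5]c1cccc(OC)c1`. The 3-(trifluoromethyl)phenyl and 4-(trifluoromethyl)phenyl members carry one trifluoromethyl group at different places on that ring, two ring bonds and three ring bonds from the carbon bonded to C5. The 3-(trifluoromethyl)phenyl and 3-methoxyphenyl members carry different groups at the same place.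

That gives a few plain questions. How high is the barrier for each group? How far have the new bonds come at the transition state? Which other quantity changes from member to member along with the barrier?

Now the energies. The setting, unless another is named: electronic energy, ωB97M-V/def2-TZVP//B3LYP-D3(BJ)/def2-SVP, the gas phase, with a barrier measured from the complex of the two partners. Begin with one member of each kind from the drawing: the barrier in electronic energy above the complex of the two partners at ωB97M-V/def2-TZVP//B3LYP-D3(BJ)/def2-SVP in the gas phase for the 3-(trifluoromethyl)phenyl member, 8.6 kcal/mol, is higher than that for the isopropyl member, 5.1 kcal/mol. The remaining two go side by side next: the barrier in electronic energy above the complex of the two partners at ωB97M-V/def2-TZVP//B3LYP-D3(BJ)/def2-SVP in the gas phase for the 4-(trifluoromethyl)phenyl member, 10.4 kcal/mol, and that for the 3-methoxyphenyl member, 9.4 kcal/mol, are about the same. Over all four members there is a range of 5.3 kcal/mol between the lowest and the highest value of the barrier in electronic energy above the complex of the two partners at ωB97M-V/def2-TZVP//B3LYP-D3(BJ)/def2-SVP in the gas phase in the series.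

Next, the transition state itself, and a word on terms for it: by bond order is meant the Wiberg bond order in the IAO basis, by charge the IAO charge, at B3LYP-D3(BJ)/def2-SVP. The transition state is early in all four members. How far have the two new bonds come in each case? The two forming bonds have made 24% of their change in bond order on average at the transition state of the isopropyl member, and the two forming bonds have made 26% of their change in bond order on average at the transition state of the 3-(trifluoromethyl)phenyl member. Likewise, the two forming bonds have made 27% of their change in bond order on average at the transition state of the 4-(trifluoromethyl)phenyl member, and the two forming bonds have made 26% of their change in bond order on average at the transition state of the 3-methoxyphenyl member.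

How evenly do the two bonds change? The transition states carry a synchronicity of 0.73 at the transition state of the isopropyl member and a synchronicity of 0.76 at the transition state of the 3-methoxyphenyl member. Next to these stand a synchronicity of 0.77 at the transition state of the 3-(trifluoromethyl)phenyl member and a synchronicity of 0.78 at the transition state of the 4-(trifluoromethyl)phenyl member.

One distance is worth reading directly, the new bond between carbon and nitrogen. The optimised structures have C2-N6 at 2.59 Å at the transition state of the isopropyl member and C2-N6 at 2.55 Å at the transition state of the 3-methoxyphenyl member. For the two rings with the trifluoromethyl group, the structures show C2-N6 at 2.52 Å at the transition state of the 3-(trifluoromethyl)phenyl member and C2-N6 at 2.51 Å at the transition state of the 4-(trifluoromethyl)phenyl member.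

Then the charge on the atom that bears the varied group. The calculation has 0.07 e on C5 at the transition state of the isopropyl member and 0.08 e on C5 at the transition state of the 3-(trifluoromethyl)phenyl member. For the two remaining members, it has 0.09 e on C5 at the transition state of the 3-methoxyphenyl member and 0.09 e on C5 at the transition state of the 4-(trifluoromethyl)phenyl member. And what of C2, drawn with the formal minus in the starting molecule? Here the structures give -0.21 e on C2 at the transition state of the isopropyl member and -0.20 e on C2 at the transition state of the 3-methoxyphenyl member, and beside them -0.19 e on C2 at the transition state of the 3-(trifluoromethyl)phenyl member and -0.19 e on C2 at the transition state of the 4-(trifluoromethyl)phenyl member.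

Now the other end of the path, the finished ring in each member. In rising order of the reaction energy in electronic energy between the minima at the two ends of the path at ωB97M-V/def2-TZVP//B3LYP-D3(BJ)/def2-SVP in the gas phase: the isopropyl member, -65.8 kcal/mol; the 3-(trifluoromethyl)phenyl member, -64.5 kcal/mol; the 4-(trifluoromethyl)phenyl member, -62.7 kcal/mol, and the 3-methoxyphenyl member, -62.4 kcal/mol, about the same. Does the reaction energy go along with the barrier here?

Among the four members, in every pair that differs in both, the lower barrier in electronic energy above the complex of the two partners at ωB97M-V/def2-TZVP//B3LYP-D3(BJ)/def2-SVP in the gas phase goes with the lower reaction energy between the minima at the two ends of the path.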